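Let us put the two reactants on the board, `[C-:5]#[O+:7]` and `C=[C:3](C#N)[NH:4]C`, and read what is drawn. C3 is a vinylic carbon. It bears a terminal methylene end through a double bond, a cyano group, and the nitrogen N4. N4 in turn bears a methyl group and a hydrogen. The other reactant is just C5 and O7, drawn with a triple bond and formal charges, minus on C5 and plus on O7.

Now the product, `C=[C:3](C#N)[C:5](=[O:7])[NH:4]C`. C5 stands between C3 and N4, and O7 is drawn doubly bonded to it. Two bonds form, C5-C3 and N4-C5, and one bond breaks, N4-C3. The three reacting atoms C3, N4 and C5 make a ring of three atoms at the saddle point.

What would one expect from the structures alone? The forecaster reasoned that N4, with its lone pair, would be the atom that attacks C5. It thought that the cyano group would pull density from C3, so that C3 should be a poor partner for C5. The forecaster concluded that N4-C5 would be the bond further along, and it expected that bond to be the shorter of the two new contacts. On the cost, the forecaster argued that a ring of three atoms around a very stable partner, with nothing present to activate it, should be expensive, and that the nitrogen lone pair would lose its conjugation with the vinyl and cyano groups, though it was mistaken about the cyano group: the lone pair spreads only into the vinyl group.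

So what does the saddle point look like? The calculation gives 1.78 Å for C5-C3 and 1.61 Å for N4-C5 and 1.70 Å for N4-C3 at the transition state. On the carbon-carbon contact: the forecast of 2.00 Å for C5-C3 is 0.22 Å longer than the calculated value. On the nitrogen-carbon contact: the forecast of 1.70 Å for N4-C5 is 0.09 Å longer than the calculated value and counts as a hit.

Lengths of different kinds of bond are awkward to set side by side, so we turn to bond orders, and a word on terms comes with them: by bond order is meant the Wiberg bond order in the IAO basis, by charge the IAO charge, at B3LYP-D3(BJ)/def2-SVP on the data set's geometries. The calculation gives a bond order of 0.57 for C5-C3 at the transition state, a bond order of 0.79 for N4-C5 and a bond order of 0.64 for N4-C3. What counts is each bond's share of its own change between the reactant and product pictures. For the two new bonds, C5-C3 stands at 63% of its change in bond order, and N4-C5 stands at 64% of its change in bond order. For the old one, N4-C3 stands at 44% of its change in bond order. On the two new bonds set against one another: the blind forecast that N4-C5 would be further along than C5-C3 at the transition state stays open: the calculation does not settle it. Over the whole ring, on average the three forming and breaking bonds stand at 57% of their change in bond order at the transition state, and the calculation assigns a synchronicity of 0.89 at the transition state. On where that places the saddle point between the two sides: the transition state is central.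

Where does the charge sit in that ring? The calculation puts a charge of -0.23 e on N4 at the transition state, next to a charge of 0.22 e on C5 and a charge of 0.06 e on C3. The carbonyl partner shows a bond order of 1.96 for C5-O7.

Only now do we ask about energies, and we fix the convention: the level is B3LYP-D3/TZVP in the gas phase and the energies are given in electronic energy, unless something else is named; a barrier is counted from the separate reactants, each as the data set optimised it on its own. The saddle point and the energies, at B3LYP-D3/TZVP, come from the RGD1 data set, which assigned the saddle point to this reaction with a trained classifier and reports no path followed from it at a DFT level; ours, on the data set's geometries, are the bond orders and charges, at B3LYP-D3(BJ)/def2-SVP. How high is the climb? The calculation gives a 78.4 kcal/mol barrier in electronic energy at B3LYP-D3/TZVP in the gas phase (above the separate reactants, each as the data set optimised it on its own). On that height: the blind forecast of 45.0 kcal/mol for the barrier in electronic energy at B3LYP-D3/TZVP in the gas phase (above the separate reactants, each as the data set optimised it on its own) lies 33.4 kcal/mol under the calculated value. How do the two sides compare? The calculation gives a -24.0 kcal/mol reaction energy in electronic energy at B3LYP-D3/TZVP in the gas phase (between the molecules of the two sides, each as the data set optimised it on its own). For the way back, pulling C5 and O7 out of the amide again, the calculation gives a reverse barrier in electronic energy at B3LYP-D3/TZVP in the gas phase (above the product as the data set optimised it on its own) that comes to 102.4 kcal/mol.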